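`NC(=O)/[C:3](O)=[C:9](/[NH2:2])[CH3:5]`

C5-C3 forms and C5-C9 breaks in the labelled reaction `NC(=O)/[C:3](O)=[C:9](/[NH2:2])[CH3:5]>>NC(=O)[C:3](O)([C-:9]=[NH2+:2])[CH3:5]`. In this step, as in every member of its class, a carbon-carbon bond forms, a carbon-carbon bond breaks, a carbon-nitrogen single bond becomes a double bond and a carbon-carbon double bond becomes a single bond; the members are steps that start from one molecule, all from a public data set and recomputed here. The class takes in which changing bonds share an atom and leaves out all else in a structure; in size the members go up to 10 non-hydrogen atoms. The reactant is an open-chain molecule built on the double bond between C3 and C9. C3 carries a hydroxyl group and a carboxamide group, and C9 carries the amino nitrogen N2 and the methyl carbon C5. The molecule is at once an enol and an enamine, and it bears no formal charge. The methyl group is the group that changes its carbon, from C9 to C3, in the same step. C3-C9 drops to a single bond and C9-N2 rises to a double bond. At the saddle point C3, C5 and C9 form a three-membered ring, and N2 lies outside it. In the product C3 has gained the methyl group and has four single bonds, and it is joined to three other carbons. C9 is now a terminal carbon, bonded to C3 and N2 alone, and it carries a formal negative charge. N2, with its two hydrogens, carries a formal positive charge. In this class one molecule passes through the saddle point; its barriers here are measured from the minimum at the reactant end of the path, at B3LYP-D3(BJ)/def2-SVP, gas phase, on that level's own geometries and harmonic frequencies. A barrier with zero-point energy is the electronic barrier plus the change in the energy that vibrations retain at absolute zero. In electronic energy the barrier is 67.0 kcal/mol, with zero-point energy 64.8 kcal/mol: this step's correction comes to -2.2 kcal/mol. Counted over 110 of the class's steps, the correction has a median of -2.0 kcal/mol; the middle four fifths reach from -2.6 kcal/mol to -1.6 kcal/mol; the step told here lies inside that range. The rule to carry over: electronic barrier less 2.0 kcal/mol gives the barrier with zero-point energy, within 0.6 kcal/mol for at least four in five counted steps. Applied here the rule yields 65.0 kcal/mol, the calculation 64.8 kcal/mol; that leaves 0.2 kcal/mol, which is inside the margin.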